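The question is how the chair and boat paths of the rearrangement of `C=C(OC)OC/C=C/Cl` into `C=C[C@@H](Cl)CC(=O)OC` compare in their transition states and barriers.

Start from the drawn reactant, `CO[C:4](=[CH2:2])[O:6][CH2:1]/[CH:8]=[CH:5]/Cl`. C4 carries a methoxy group and is doubly bonded to the methylene end C2. C4 is also bonded to O6, and O6 is bonded to the methylene carbon C1. C1 is joined to C8, and C8 is doubly bonded to C5. C5 carries a chlorine atom and one hydrogen, and the double bond between C8 and C5 is drawn trans. The methoxy group thus stands next to one end of the chain C2, C4, O6, C1, C8, C5, and the chlorine atom stands directly on the other end. These two ends, C2 and C5, are the atoms that meet in the product, an ester in which C5 is a stereocentre carrying the chlorine atom and a vinyl group.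

Reading the two sides against each other gives the changes. C2-C5 forms and O6-C1 breaks. C4-O6 rises to a double bond, and C1-C8 rises to a double bond. C2-C4 drops to a single bond, and C8-C5 drops to a single bond. With labels, the whole change is `CO[C:4](=[CH2:2])[O:6][CH2:1]/[CH:8]=[CH:5]/Cl>>CO[C:4]([CH2:2][C@H:5](Cl)[CH:8]=[CH2:1])=[O:6]`.

The fork lies in shape alone. Both paths make and break these same bonds and end in the same product. At the transition state the reacting atoms form a ring of six atoms, and that ring is a chair on one path and a boat on the other.

The forecaster expected that the chair path would have the lower barrier. It reasoned that the two partial bonds in a chair would be staggered with respect to the ring. It pictured the two allyl-like fragments of a boat lying directly above one another, and it argued that eclipsed partial bonds would raise the energy there. The forecaster judged that nothing in this substrate would push toward the boat, since no ring would tie the fragments together. It thought that the chlorine atom on C5 could sit pseudo-equatorial in the chair, while in the boat it would be forced closer to the methoxy-bearing end. The forecaster argued that the methoxy group on C4 should behave alike in both shapes. It also guessed a size for the gap between the two barriers.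

Now the energies. Barriers are counted from the reactant at its lowest located minimum; unless something else is named they are given in electronic energy, in the gas phase, at ωB97M-V/def2-TZVP//B3LYP-D3(BJ)/def2-SVP. The blind forecast that the chair path would have the lower barrier holds: the barrier in electronic energy above the reactant at its lowest located minimum at ωB97M-V/def2-TZVP//B3LYP-D3(BJ)/def2-SVP in the gas phase on the boat path, 28.4 kcal/mol, is higher than that on the chair path, 25.8 kcal/mol. On the size of the gap, the blind forecast of 3.5 kcal/mol for the gap by which the chair path would lie below the other, both barriers taken in electronic energy above the reactant at its lowest located minimum at ωB97M-V/def2-TZVP//B3LYP-D3(BJ)/def2-SVP in the gas phase, came out 0.9 kcal/mol too large, which counts as a hit. In the calculation, the barrier in electronic energy above the reactant at its lowest located minimum at ωB97M-V/def2-TZVP//B3LYP-D3(BJ)/def2-SVP in the gas phase of the chair path lies 2.6 kcal/mol below that of the boat path, and the chair path is favoured over the boat path, of the paths computed.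

The saddle points themselves come next. The optimised structures have 2.44 Å for C2-C5 and 1.87 Å for O6-C1 at the chair transition state, against 2.53 Å for C2-C5 and 1.90 Å for O6-C1 at the boat transition state. How far has each bond come at these points? Bond orders are Wiberg bond orders in the IAO basis, at B3LYP-D3(BJ)/def2-SVP. O6-C1 is further along than C2-C5 at the chair transition state, and O6-C1 is further along than C2-C5 at the boat transition state. The transition state is early in both paths, and the two paths are about the same in the share of its change in bond order that C2-C5 has made and the share of its change in bond order that O6-C1 has made, all at the transition state. C2-C5 at the chair transition state, 2.44 Å, is shorter than that bond at the boat transition state, 2.53 Å.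

Does the C2-C5 distance at the transition state go along with the barrier here?

In this pair the lower barrier in electronic energy above the reactant at its lowest located minimum at ωB97M-V/def2-TZVP//B3LYP-D3(BJ)/def2-SVP in the gas phase goes with the shorter C2-C5 distance at the transition state.

Now the reaction energies. The reaction energy in electronic energy between the separate, relaxed molecules of the two sides at ωB97M-V/def2-TZVP//B3LYP-D3(BJ)/def2-SVP in the gas phase on the boat path, -36.7 kcal/mol, and that on the chair path, -36.7 kcal/mol, are about the same. The barriers can also be read at the level of the geometries, where the barrier in electronic energy above the reactant at its lowest located minimum at B3LYP-D3(BJ)/def2-SVP in the gas phase on the boat path, 22.7 kcal/mol, is higher than that on the chair path, 20.6 kcal/mol.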